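`C[C@@:9]1(c2ccncc2)[CH2:8][CH:4]=[N:1]1>>C/[C:9](c1ccncc1)=[N:1]\[CH:4]=[CH2:8]`

`COc1cccc([C@:9]2(C)[CH2:8][CH:4]=[N:1]2)c1>>COc1cccc(/[C:9](C)=[N:1]/[CH:4]=[CH2:8])c1`

The two reactions drawn here belong to one class: read from left to right, each is a four-electron ring opening of a 1-azetine.

What stays the same in both reactions is the four-membered ring, made of one nitrogen and three carbons, and the methyl group on its ring carbon that bears no hydrogen. In the labels of the drawing, N1 is double-bonded to C4, C4 carries one hydrogen and is bonded to the methylene carbon C8, C8 is bonded to C9, and C9 is bonded back to N1. C9 bears the methyl group and is a stereocentre. The bond changes are shared as well. The single bond C8-C9 breaks, and no new bond forms between atoms that were apart. C8-C4 rises to a double bond, N1-C9 rises to a double bond, and C4-N1 drops to a single bond. The one group that is changed sits directly on C9, an atom that loses its bond to C8. In the 4-pyridyl member it is a pyridine ring joined to C9 through the ring carbon opposite the ring nitrogen. In the 3-methoxyphenyl member it is a benzene ring joined to C9, with a methoxy group meta to that attachment. Each product is an open chain: C9 keeps the methyl group and the changed group and is double-bonded to N1, and N1 carries the vinyl group made of C4 and C8.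

Every barrier below is an electronic energy in the gas phase; gaps of 1.0 kcal/mol or less are left uncalled; either member's barrier starts from the reactant at its lowest located minimum; no structure is optimised anew for either level: the geometries are those of B3LYP-D3(BJ)/def2-SVP. The barriers at B3LYP-D3(BJ)/def2-SVP are 31.6 kcal/mol for the 4-pyridyl member and 30.3 kcal/mol for the 3-methoxyphenyl member: the two lie 1.3 kcal/mol apart, and the 3-methoxyphenyl member has the lower barrier. The 4-pyridyl member comes to a barrier of 30.3 kcal/mol at B3LYP-D3(BJ)/def2-TZVP, the 3-methoxyphenyl member to one of 28.9 kcal/mol, a gap of 1.4 kcal/mol with the 3-methoxyphenyl member as the lower. From B3LYP-D3(BJ)/def2-SVP to B3LYP-D3(BJ)/def2-TZVP the 4-pyridyl member's barrier moves by -1.3 kcal/mol and the 3-methoxyphenyl member's by -1.4 kcal/mol; the gap, the 3-methoxyphenyl member's barrier less the 4-pyridyl member's, goes from -1.3 kcal/mol to -1.4 kcal/mol: a move of 0.1 kcal/mol. Among 399 counted pairs that 336 reactions of the class form, 1.3 kcal/mol is the median size of a barrier's move and 0.3 kcal/mol that of a gap's; eight of ten gaps move by 1.0 kcal/mol or less; of the 266 pairs whose gap is called at B3LYP-D3(BJ)/def2-SVP, the order is kept at B3LYP-D3(BJ)/def2-TZVP by 243, turned round by none and too close to call for 23; this pair is one of those counted. Should a further pair of this class come up, the gap at B3LYP-D3(BJ)/def2-SVP stands for the gap at B3LYP-D3(BJ)/def2-TZVP, give or take 1.0 kcal/mol in eight cases of ten; a single barrier is another matter: its median move, 1.3 kcal/mol, is at least twice the gap's, 0.3 kcal/mol; these numbers leave aside how near either level comes to the truth. With 0.1 kcal/mol, the move of this pair's gap lies within the 1.0 kcal/mol that eight of ten keep; and the order stands: the lower barrier is the 3-methoxyphenyl member's at B3LYP-D3(BJ)/def2-SVP and at B3LYP-D3(BJ)/def2-TZVP.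

How often such an estimate holds was counted on some computed cases of the class; for further cases it may hold less often.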